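`c1ccc([C:8](=[CH2:5])/[CH:3]=[CH:1]\[CH3:6])cc1`

Notes on a hydrogen shift along a phenyl-substituted diene. Start with the groups. A phenyl group stands on C8, and C8 also carries a methylene end, C5, through a double bond. The third neighbour of C8 is C3, which is double-bonded to C1, and C1 bears C6, a methyl carbon. The reaction as drawn:

`c1ccc([C:8](=[CH2:5])/[CH:3]=[CH:1]\[CH3:6])cc1>>c1ccc(/[C:8]([CH3:5])=[CH:3]/[CH:1]=[CH2:6])cc1`

Read the left side as a chain of five carbons: C5, C8, C3, C1, C6. The two double bonds are C8-C5 and C1-C3, with the single bond C3-C8 between them. C1-C3 is drawn cis: C8 and C6 stand on the same side of it. C6 has three hydrogens, and H6 is one of them. Every atom of the chain is carbon, and neither structure has a formal charge.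

Now the right side. The phenyl group stands on C8 as before, but C5 is a methyl carbon and C6 is a methylene end. H6 has gone from one end of the chain to the other. So H6-C5 forms and H6-C6 breaks. Walking along the chain from C6, the double bonds trade places: C6-C1 rises to a double bond, C1-C3 drops to a single bond, C3-C8 rises to a double bond, and C8-C5 drops to a single bond. All of this belongs to the same step. The product is again a diene, now with C6-C1 and C3-C8 as its double bonds and C1-C3 as the single bond between them. As drawn, C5 and C1 stand on the same side of C3-C8, with the phenyl group across from C1.

Each number in a solvent rests on single points at the gas-phase geometries, in electronic energy at B3LYP-D3(BJ)/def2-SVP, and is set against the gas phase; the barrier is counted from the minimum at the reactant end of the path; up to 0.5 kcal/mol counts as about the same.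

How high is the pass for H6 on its way from C6 to C5?

The calculation finds a barrier of 32.2 kcal/mol in the gas phase.

With the conductor-like model, acetonitrile lowers the barrier by 0.2 kcal/mol; toluene lowers it by 0.1 kcal/mol: both count as about the same as in the gas phase.

With SMD, acetonitrile lowers the barrier by 0.3 kcal/mol; toluene lowers it by 0.2 kcal/mol: both count as about the same as in the gas phase.

For each solvent the two continuum models, the conductor-like one and SMD, give barriers within 0.5 kcal/mol of each other.

By charge is meant the IAO charge.

The named atoms are the migrating hydrogen H6, the methyl carbon C6, the chain carbons C1 and C3, the phenyl-bearing carbon C8 and the methylene carbon C5: H6-C5 forms, H6-C6 breaks, C6-C1 and C3-C8 rise to double bonds, and C1-C3 and C8-C5 drop to single bonds.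

The named atoms bear about as much charge, whatever its sign, at the transition state as at the reactant end of the path.

Take 100 steps computed alike whose named atoms bear about as much charge, signs aside, at the transition state: acetonitrile in the conductor-like model lowers the barrier in 51 of them, leaves it about the same in 33 and raises it in 16; this step is among the 33 with about the same barrier; in SMD acetonitrile leaves this step's barrier about the same.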